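Which bonds change when the substrate meets the cyclopentadiene, and how large is the barrier?

Start with the drawing: `Clc1c(cccc1)/[CH:1]=[CH:5]/C(c1ccco1)=O.[CH:2]1C[CH:3]=[CH:8][CH:4]=1.FC(c1cc(cc(c1)NC(=S)Nc1cc(C(F)(F)F)cc(c1)C(F)(F)F)C(F)(F)F)(F)F>>C(c1occc1)(=O)[C@@H:5]1[C@@H:1](c2ccccc2Cl)[C@@H:2]2[CH:4]=[CH:8][C@H:3]1C2.FC(c1cc(cc(C(F)(F)F)c1)NC(=S)Nc1cc(C(F)(F)F)cc(C(F)(F)F)c1)(F)F`. In the substrate, C5 carries the carbonyl group, and that carbonyl also bears the furan ring. C1 carries the chlorophenyl ring, and a double bond joins C5 to C1. In the cyclopentadiene, C2 and C3 are the ring carbons next to the methylene group. Double bonds join C2 to C4 and C8 to C3, and a single bond joins C4 to C8. The diaryl thiourea appears unchanged on both sides.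

Two bonds form, C1-C2 and C5-C3. C5-C1, C2-C4 and C8-C3 each drop to a single bond, while C4-C8 becomes a double bond.

As drawn, the step is a Diels-Alder reaction of an unsaturated carbonyl compound with a thiourea beside it.

The forecaster was shown the drawings, the bonds that change, the method and what was asked, and no number. From the structures one would expect the two nitrogen-hydrogen groups of the thiourea to bind the ketone oxygen and draw electron density out of the carbonyl. The forecaster reasoned that this polarisation would make C1 the electrophilic end, so that C1-C2 should be the shorter forming bond at the saddle point. C5 should develop enolate-like character, and C5-C3 should be the longer one. The forecaster judged that conjugation of the chlorophenyl group with the alkene would keep this unevenness moderate. The forecaster reasoned that the group on C1 and the conjugation of the alkene should raise the barrier of a simple enone with the cyclopentadiene, while activation by the thiourea should lower it by a similar or slightly greater amount. The forecaster expected the association of the partners to be largely retained at the transition state, and that it should leave the barrier unreduced. Both geometries and energies were taken from OrbMol v2, a neural network potential. The potential was trained to match ωB97M-V with def2-TZVPD. Geometries and energies both carry a correction from a small network trained on related steps at the potential's target DFT level.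

Now the transition state. The optimised structure has a C1-C2 distance of 2.06 Å and C5-C3 at 2.39 Å at the saddle point. The forecast of 2.08 Å for C1-C2 was 0.02 Å too long. The guess of 2.50 Å for C5-C3 lay 0.11 Å too long. Beside these lengths stand C1-C2 at 1.57 Å at the path's product end and C5-C3 at 1.58 Å at the product end of the path.

Wiberg bond orders are those of GFN2-xTB. The two new bonds show a C1-C2 bond order of 0.40 in the transition state and a C5-C3 bond order of 0.21. The alkene of the substrate has a C5-C1 bond order of 1.38. Among the diene carbons the computation gives a C2-C4 bond order of 1.41, a C4-C8 bond order of 1.39 and a C8-C3 bond order of 1.51.

How high is the climb? Gas-phase electronic energy is meant, counted from the minimum at the start of the path; at the reactant end the molecules lie together as a single complex. The step faces a barrier that comes to 17.7 kcal/mol. The blind forecast of 18.0 kcal/mol for the barrier turned out 0.3 kcal/mol too high. One conformer and arrangement of the partners was followed, and a lower one may exist.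

And where does the step finish? The two sides differ by a reaction energy that comes to -18.8 kcal/mol between the minima at either end, where the products remain together as one complex. A hydrogen bond that is not drawn joins a hydrogen on nitrogen of the diaryl thiourea to a carbonyl oxygen at all three points. The carbonyl group on the alkene lies under the diene (endo), and the other approach is not told here.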